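A student asks: when `C=C/C=C/Cl` meets `C=C(Cl)C(=O)OC`, which of the possible additions has the lowest barrier, and how far have the new bonds come at each transition state?

Let us begin with the drawings. In `Cl/[CH:5]=[CH:7]/[CH:8]=[CH2:6]` the diene chain runs C5, C7, C8, C6: C5 carries a chlorine, C6 is a methylene end, and C7 and C8 are the inner carbons. In `COC(=O)[C:1](Cl)=[CH2:9]` the carbon C1 carries both a chlorine and the ester group, while C9 is a methylene end. The two ends of each molecule differ, so two pairings are open. The ortho pairing forms C6-C9 and C5-C1: `Cl/[CH:5]=[CH:7]/[CH:8]=[CH2:6].COC(=O)[C:1](Cl)=[CH2:9]>>COC(=O)[C@@:1]1(Cl)[C@H:5](Cl)[CH:7]=[CH:8][CH2:6][CH2:9]1`. The meta pairing forms C6-C1 and C5-C9: `Cl/[CH:5]=[CH:7]/[CH:8]=[CH2:6].COC(=O)[C:1](Cl)=[CH2:9]>>COC(=O)[C@@:1]1(Cl)[CH2:6][CH:8]=[CH:7][C@H:5](Cl)[CH2:9]1`. Either way two new bonds form and a six-membered ring results. In both pairings, C1-C9, C5-C7 and C6-C8 each drop to a single bond, and C7-C8 rises to a double bond. Each pairing also goes by two names, endo and exo, which gives four paths: exo ortho, exo meta, endo meta and endo ortho. In all four transition states, the ester carbonyl group is s-cis to the reacting C1-C9 double bond.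

Now, what might one predict from the structures alone? The forecaster reasoned that the chlorine on C5 would act as a lone-pair donor and build up frontier density at C6. It reasoned that the two groups on C1 would make C9 the most electron-poor site of the dienophile, with the largest coefficient. The best orbital match should then pair C6 with C9 and C5 with C1, and the meta pairing should give a poorer match. The forecaster thought that an endo ester group would interact with the developing diene pi system and be slightly better placed than an exo one. The forecaster expected that endo ortho would have the lowest barrier, with exo ortho close behind, then endo meta, and exo meta the highest. The gap between the two pairings should exceed the gap between endo and exo.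

Energies are given in electronic energy at ωB97M-V/def2-TZVP//B3LYP-D3(BJ)/def2-SVP in the gas phase, unless something else is named, and a barrier is counted from the separated molecules. On the four barriers, the blind forecast that the barriers would rise in the order the endo ortho path, the exo ortho path, the endo meta path and the exo meta path holds as far as the calculation tells them apart: in rising order of the barrier in electronic energy above the separated molecules at ωB97M-V/def2-TZVP//B3LYP-D3(BJ)/def2-SVP in the gas phase: the endo ortho path, 16.3 kcal/mol, and the exo ortho path, 16.4 kcal/mol, about the same; the endo meta path, 17.8 kcal/mol, and the exo meta path, 18.3 kcal/mol, about the same.

Take the two ortho paths side by side: the barrier in electronic energy above the separated molecules at ωB97M-V/def2-TZVP//B3LYP-D3(BJ)/def2-SVP in the gas phase of the endo ortho path and that of the exo ortho path lie 0.1 kcal/mol apart, which counts as about the same. The endo ortho path and the exo ortho path lie too close to name a winner. Against the endo meta path, the barrier in electronic energy above the separated molecules at ωB97M-V/def2-TZVP//B3LYP-D3(BJ)/def2-SVP in the gas phase of the endo ortho path lies 1.5 kcal/mol below that of the endo meta path. Against the exo meta path, the barrier in electronic energy above the separated molecules at ωB97M-V/def2-TZVP//B3LYP-D3(BJ)/def2-SVP in the gas phase of the endo ortho path lies 2.0 kcal/mol below that of the exo meta path. For the series as a whole, the calculation finds a range of 2.0 kcal/mol between the lowest and the highest value of the barrier in electronic energy above the separated molecules at ωB97M-V/def2-TZVP//B3LYP-D3(BJ)/def2-SVP in the gas phase in the series.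

Next, how far have the bonds come at each saddle point? By bond order is meant the Wiberg bond order in the IAO basis, at B3LYP-D3(BJ)/def2-SVP. The four share one feature: the transition state is early in all four paths.

Look at the ortho pairing, where C6 meets C9 and C5 meets C1. C6-C9 has made 49% of its change in bond order at the transition state of the exo ortho path, and C5-C1 has made 20% of its change in bond order. C6-C9 has made 50% of its change in bond order at the transition state of the endo ortho path, and C5-C1 has made 19% of its change in bond order. Put as a plain statement of position, at the transition state of the exo ortho path, C5-C1 is less advanced than C6-C9, and at the transition state of the endo ortho path, C6-C9 is further along than C5-C1. The two forming bonds have made 34% of their change in bond order on average at the transition state of the exo ortho path, and the two forming bonds have made 34% of their change in bond order on average at the transition state of the endo ortho path.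

In the meta pairing the partners change: C5 meets C9 and C6 meets C1. C6-C1 has made 26% of its change in bond order at the transition state of the endo meta path, and C5-C9 has made 44% of its change in bond order. Stated as position, C5-C9 is further along than C6-C1 at the transition state of the endo meta path. C6-C1 has made 27% of its change in bond order at the transition state of the exo meta path, and C5-C9 has made 43% of its change in bond order. The two forming bonds have made 35% of their change in bond order on average at the transition state of the endo meta path, and the two forming bonds have made 35% of their change in bond order on average at the transition state of the exo meta path.

One number per path gathers these bond pairs up: in rising order of the synchronicity at the transition state: the endo ortho path, 0.55, and the exo ortho path, 0.58, about the same; the endo meta path, 0.75, and the exo meta path, 0.77, about the same.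

The products remain. In the ortho products the chlorines stand on the neighbouring ring carbons C1 and C5, and in the meta products C9 lies between those two carbons. How do the four products compare in energy? In rising order of the reaction energy in electronic energy between the separate, relaxed molecules of the two sides at ωB97M-V/def2-TZVP//B3LYP-D3(BJ)/def2-SVP in the gas phase: the exo meta path, -49.7 kcal/mol, and the endo meta path, -49.3 kcal/mol, and the endo ortho path, -49.1 kcal/mol, about the same; the exo ortho path, -47.6 kcal/mol.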